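The forecaster thought of six carbons joined in one cyclic array of electrons. I write the step down at once: `C[C@@:6](c1ccccc1F)([CH2:4][CH:3]=[CH2:8])[CH:2]=[CH2:7]>>C/[C:6](c1ccccc1F)=[CH:2]/[CH2:7][CH2:8][CH:3]=[CH2:4]`. As drawn, from left to right, this step is a Cope rearrangement.

I read the left side atom by atom. C6 is a quaternary carbon. It carries a methyl group and a benzene ring with fluorine next to the point of attachment. It also carries the vinyl unit of C2 and C7 and the allyl unit of C4, C3 and C8. So the chain C7, C2, C6, C4, C3, C8 holds six carbons, with a double bond at each end. Now the right side. C4-C6 breaks. C8-C7 forms. C6-C2 rises to a double bond, and C3-C4 rises to a double bond. C2-C7 drops to a single bond, and C8-C3 drops to a single bond. C6 keeps its methyl group and its ring. The path runs through a boat: the six atoms of the ring in which the bonds form and break lie roughly as in the boat form of cyclohexane, not as in its chair form.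

Now the forecaster's reasoning, one step at a time. The forecaster reasoned that the methyl group and the aryl ring would stabilize partial radical character at C6. It thought the ring could begin to conjugate with the new double bond at the saddle point. The forecaster reasoned that the gain of a conjugated alkene would lower the barrier against an unsubstituted diene. It argued that the boat would pay for eclipsed allyl units and poorer overlap. The forecaster judged that these pulls would meet at one figure for the barrier.

The lengths came next. The forecaster reasoned that substituents on the breaking bond would make the saddle point somewhat dissociative. It expected C4-C6 to stretch further than C8-C7 would close. It thought a boat should be a looser geometry than a chair. The forecaster assumed one figure for each bond.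

One question remained, the position of the saddle point. The forecaster pictured the double bonds midway in their shift. It expected a saddle point roughly midway between reactant and product.

I have the reasoning. Time for numbers. The level is ωB97M-V/def2-TZVP//B3LYP-D3(BJ)/def2-SVP in the gas phase, the energies are given in electronic energy with zero-point energy and a barrier is counted from the reactant at its lowest located minimum, unless something else is named.

How high is the climb? Level after level on the same structures (the saddle point and the minima on both sides, from B3LYP-D3(BJ)/def2-SVP), the barrier in electronic energy with zero-point energy above the reactant at its lowest located minimum in the gas phase reads 35.1 kcal/mol at B3LYP-D3(BJ)/def2-SVP, 34.4 kcal/mol at B3LYP-D3(BJ)/def2-TZVP, 42.2 kcal/mol at M06-2X/6-311+G(d,p), 41.9 kcal/mol at M06-2X/def2-TZVP and 44.7 kcal/mol at ωB97M-V/def2-TZVP. The blind forecast of 35.0 kcal/mol for the barrier in electronic energy with zero-point energy above the reactant at its lowest located minimum at ωB97M-V/def2-TZVP//B3LYP-D3(BJ)/def2-SVP in the gas phase proved 9.7 kcal/mol too low.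

Where does the step land? The calculation has a reaction energy of -5.0 kcal/mol at ωB97M-V/def2-TZVP//B3LYP-D3(BJ)/def2-SVP in the gas phase, in electronic energy with zero-point energy, between the reactant and the product, each at its lowest located minimum.

I turn to the geometry of the saddle point and take one bond at a time. I start with the breaking bond. It comes in with a C4-C6 distance of 1.56 Å at the reactant end of the path. Then comes a C4-C6 distance of 2.32 Å at the transition state. The forecast of 2.35 Å for C4-C6 proved 0.03 Å too long, which counts as a hit.

Now the forming bond. The optimised structure has a C8-C7 distance of 2.34 Å. The forecast of 2.15 Å for C8-C7 proved 0.19 Å too short. At the far end of the path stands a C8-C7 distance of 1.55 Å at the product end of the path. I set the two saddle-point lengths side by side. C8-C7 at the transition state, 2.34 Å, and C4-C6, 2.32 Å, are about the same.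

Lengths alone leave the position of the saddle point open. I need a second measure. By bond order is meant the Wiberg bond order in the IAO basis, by charge the IAO charge, at B3LYP-D3(BJ)/def2-SVP.

I go through the bonds in pairs. The pair that forms and breaks carries a C8-C7 bond order of 0.32 at the transition state and a C4-C6 bond order of 0.35. The pair on its way to double bonds shows a C3-C4 bond order of 1.47 and a C6-C2 bond order of 1.37. The pair on its way to single bonds shows a C8-C3 bond order of 1.51 and a C2-C7 bond order of 1.55.

How does the whole change run? Along the path the bonds change in one stage. One number describes the pairing of the two main bonds: the calculation reports a synchronicity of 0.67 at the transition state. C4-C6 is further along than C8-C7 at the transition state. I put that in percentages. C8-C7 has covered 32% of the way to its product bond order at the transition state. C4-C6 has covered 63% of the way to its product bond order. On average the two forming and breaking bonds stand at 48% of their change in bond order. The blind forecast that the transition state would be central holds: the transition state is central.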